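Start with the nitrile imine `C[C:3]#[N+:4][N-:2]/[C:1](C)=[C:9](\[CH3:6])Oc1ccccc1` and see what sits on each atom that matters. C3, the carbon end of the dipole, carries a methyl group and is drawn with a triple bond to N4. N4 bears the plus charge and N2 the minus charge. N2 is attached to C1, which carries a second methyl group and is double-bonded to C9. C9 carries the phenoxy group and also the methyl carbon C6, and one of the three hydrogens on C6 is H6. Counting along the chain from C6 through C9, C1, N2 and N4 to C3 gives six atoms.

The change as drawn is `C[C:3]#[N+:4][N-:2]/[C:1](C)=[C:9](/Oc1ccccc1)[CH3:6]>>C/[CH:3]=[N:4]/[N:2]=[C:1](/C)[C:9](Oc1ccccc1)=[CH2:6]`. H6 leaves C6 and ends up on C3, so H6-C3 forms and H6-C6 breaks. C6 becomes a methylene end: C6-C9 rises to a double bond, and C9-C1 drops to a single bond. C1-N2 rises to a double bond. N4-C3 is drawn triple on the left and double on the right. The phenoxy group stays on C9, and the phenyl ring is drawn alike on both sides. The step drawn here, read from left to right, is a [1,6] shift of hydrogen from a methyl group, cis to the dipole on the far carbon of the vinyl group, to the nitrile carbon of an N-vinyl nitrile imine, giving an azine. This shift is one of two rival steps of this nitrile imine, and this calculation does not show it to beat the other, ring closure to a 4H-pyrazole.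

Two plain questions remain for anyone planning around this step. How high is the barrier for H6 to cross from C6 to C3, and how much does that figure depend on the level chosen? The saddle point and the minima on both sides were optimised at B3LYP-D3(BJ)/def2-SVP, and every other level here is a single point on those structures. What follows is electronic energy at B3LYP-D3(BJ)/def2-SVP in the gas phase, with each barrier counted from the minimum at the reactant end of the path, wherever nothing else is named.

What does each change of level do to the barrier? Begin with the dispersion term alone: at B3LYP-D3(BJ)/def2-SVP, in electronic energy, the D3(BJ) dispersion term lowers the barrier, counted from the minimum at the reactant end of the path, by 2.6 kcal/mol. Next comes a change of both functional and basis set: with B3LYP-D3(BJ)/def2-SVP as the reference, PBE0-D3(BJ)/def2-TZVP//B3LYP-D3(BJ)/def2-SVP moves the barrier, counted from the minimum at the reactant end of the path, by no more than 0.6 kcal/mol, in electronic energy in the gas phase: the two values count as about the same. Then the functional changes once more on that basis set: with B3LYP-D3(BJ)/def2-SVP as the reference, ωB97M-V/def2-TZVP//B3LYP-D3(BJ)/def2-SVP gives a barrier, counted from the minimum at the reactant end of the path, that is 3.0 kcal/mol higher, in electronic energy in the gas phase.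

As for the heights themselves, keeping the structures of the saddle point and of the minima on both sides as B3LYP-D3(BJ)/def2-SVP gave them, the barrier in electronic energy above the minimum at the reactant end of the path in the gas phase is 17.8 kcal/mol at B3LYP-D3(BJ)/def2-SVP, 20.4 kcal/mol at B3LYP/def2-SVP, 17.2 kcal/mol at PBE0-D3(BJ)/def2-TZVP and 20.8 kcal/mol at ωB97M-V/def2-TZVP.

And the azine at the far end of the path: where does it lie relative to the nitrile imine? The step comes out with a -24.6 kcal/mol reaction energy at B3LYP-D3(BJ)/def2-SVP in the gas phase, in electronic energy, between the minima at the two ends of the path. Beside that stands a -23.2 kcal/mol reaction energy at B3LYP/def2-SVP//B3LYP-D3(BJ)/def2-SVP in the gas phase, in electronic energy, between the minima at the two ends of the path. Next comes a -25.0 kcal/mol reaction energy at PBE0-D3(BJ)/def2-TZVP//B3LYP-D3(BJ)/def2-SVP in the gas phase, in electronic energy, between the minima at the two ends of the path. The row closes with a -31.3 kcal/mol reaction energy at ωB97M-V/def2-TZVP//B3LYP-D3(BJ)/def2-SVP in the gas phase, in electronic energy, between the minima at the two ends of the path.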